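The ring in which the bonds change is the one drawn on the left of this reaction: `C=[C:2]1[C:5](=O)[O:1][C@H:6]1C>>C=[C:2]=[CH:6]C.O=[C:5]=[O:1]`.

A carbon-carbon bond breaks, a carbon-oxygen bond breaks, a carbon-carbon single bond becomes a double bond and a carbon-oxygen single bond becomes a double bond: this step and the other members of its class, steps that start from one molecule, taken from two public data sets and computed anew, share this pattern of bonds. The class takes in which changing bonds share an atom and leaves out all else in a structure; in size the members go up to 9 non-hydrogen atoms.

What is the molecule on the left? It is a lactone whose drawn ring has four atoms, joined in the order C2, C5, O1, C6. C5 is the carbonyl carbon and carries an oxygen outside the ring. O1 is the ring oxygen, bonded to C5 and C6. C2 stands between C5 and C6 and bears a methylene group through a double bond. C6 bears a methyl group and a hydrogen and is a stereocentre.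

Which bonds change, and between which atoms? Two ring bonds break: C2-C5 and C6-O1. The other two ring bonds gain order: C6-C2 rises to a double bond, and C5-O1 rises to a double bond.

What are the products? There are two molecules, `C=[C:2]=[CH:6]C` and `O=[C:5]=[O:1]`. The hydrocarbon is an allene: C2 now has double bonds to the methylene carbon and to C6, and C6 bears the methyl group and the hydrogen. The other molecule is carbon dioxide, in which C5 has double bonds to O1 and to the former carbonyl oxygen.

One level throughout, B3LYP-D3(BJ)/def2-SVP, gas phase, geometries and harmonic frequencies included; in this class one molecule passes through the saddle point; each barrier is taken from the minimum at the reactant end of the path. Vibrations keep half a quantum each even at absolute zero: the zero-point energy; its change on the way to the saddle point goes into the barrier. -3.4 kcal/mol: that is the correction of this step, whose barrier is 44.4 kcal/mol in electronic energy and 41.0 kcal/mol with zero-point energy. Counted over 90 of the class's steps, the correction has a median of -3.1 kcal/mol; the middle four fifths reach from -4.0 kcal/mol to -2.4 kcal/mol; the step told here lies inside that range. For a further step of the class: its electronic barrier less 3.1 kcal/mol, margin 0.9 kcal/mol: enough in at least four of five counted steps. On this step the rule predicts 41.3 kcal/mol, the calculation finds 41.0 kcal/mol, 0.3 kcal/mol away, inside the margin.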